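`CC[N+:1](=[CH2:5])[O-:3].FC(F)(F)[N:7]=[CH2:6]`

C5-C6 and O3-N7 are the two bonds that have to be made in `CC[N+:1](=[CH2:5])[O-:3].FC(F)(F)[N:7]=[CH2:6]>>CC[N:1]1[CH2:5][CH2:6][N:7](C(F)(F)F)[O:3]1`.

The step drawn here, read from left to right, is a 1,3-dipolar cycloaddition of a nitrone to an imine. This way round is one of two ways in which these two partners could add; calculation alone does not settle which way such partners take in an experiment.

Which molecule brings C5? The nitrone, in which N1 bears the ethyl group and a formal positive charge. N1 is doubly bonded to C5, a methylene carbon, and singly bonded to O3, which bears a formal negative charge.

Which molecule brings C6? The imine, in which the methylene carbon C6 is doubly bonded to N7, and N7 bears the trifluoromethyl group.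

Which bonds are gone? No pair of bonded atoms comes apart. C5-N1 drops to a single bond, and C6-N7 drops to a single bond.

What stands on the product side? One molecule, with a ring of five atoms that runs N1, C5, C6, N7, O3 and back to N1. N1 has three single bonds, to the ethyl group, C5 and O3. N7 has three single bonds, to C6, O3 and the trifluoromethyl group. The product carries no formal charge.

The energies are electronic, in the gas phase; each reaction energy is taken between the separate, relaxed molecules of the two sides; one set of geometries, optimised at B3LYP-D3(BJ)/def2-SVP, serves both levels. At B3LYP-D3(BJ)/def2-SVP this step's reaction energy is -0.8 kcal/mol; at B3LYP-D3(BJ)/def2-TZVP it is 6.9 kcal/mol; that is a shift of +7.7 kcal/mol; so the reaction energy changes sign with the level. In this class, with 73 steps counted, the shift has a median of +7.7 kcal/mol, eight of ten from +6.9 kcal/mol to +9.6 kcal/mol; not among those counted, this step lies inside that span. On a further step of the class, the reaction energy at B3LYP-D3(BJ)/def2-TZVP is estimated as the one at B3LYP-D3(BJ)/def2-SVP plus 7.7 kcal/mol, usually to within 1.9 kcal/mol (how far that span reaches from its median); the margin tells how well the one level can stand in for the other in this class, not how accurate either is. On this step -0.8 kcal/mol plus 7.7 kcal/mol gives 6.9 kcal/mol, which is the value computed at B3LYP-D3(BJ)/def2-TZVP to the tenth.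

How often such an estimate holds was counted on some computed cases of the class; for further cases it may hold less often.

With the geometries unchanged, a better level, ωB97M-V/def2-TZVP, gives this step a reaction energy of -2.3 kcal/mol. Whether the step is uphill or downhill therefore depends on the level.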